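`[H]/[N:1]=[C:8](/O)[CH:9](N)[CH:7]=O`

A: Start with the bonds. C7-N1 forms and C9-C7 breaks; the formyl carbon C7 leaves C9 and ends up on the imine nitrogen N1.
B: Show me the two ends.
A: The reactant is `[H]/[N:1]=[C:8](/O)[CH:9](N)[CH:7]=O`, the product `N/[CH:9]=[C:8](\O)[NH:1][CH:7]=O`. In the reactant, C9 carries the amino group and the formyl group, and C8 carries the hydroxyl group and is doubly bonded to N1.
B: And the skeleton between the migrating ends?
A: C9-C8 rises to a double bond. C8-N1 drops to a single bond. N1 keeps its hydrogen throughout.
B: So C7, C9, C8 and N1 are the atoms involved. What shape does that give the saddle point?
A: At the saddle point the reacting atoms form a ring of four atoms.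
B: How high is the barrier of such a shift, and how does its value depend on the level at which it is evaluated? Which geometries are we talking about?
A: The saddle point and the minima on both sides were optimised at B3LYP-D3(BJ)/def2-SVP in the gas phase; the remaining levels are single points on those structures. A convention, then: unless something else is named, an energy here is an electronic energy at B3LYP-D3(BJ)/def2-SVP in the gas phase, and a barrier is counted from the minimum at the reactant end of the path.
B: The geometry's own level, please.
A: The optimisation leads to a barrier in electronic energy above the minimum at the reactant end of the path at B3LYP-D3(BJ)/def2-SVP in the gas phase that comes to 53.0 kcal/mol. The two ends of the path are separated by a -10.1 kcal/mol reaction energy in electronic energy between the minima at the two ends of the path at B3LYP-D3(BJ)/def2-SVP in the gas phase.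
B: Which level comes next, and what does it give?
A: The calculation finds a barrier in electronic energy above the minimum at the reactant end of the path at B3LYP/def2-SVP//B3LYP-D3(BJ)/def2-SVP in the gas phase that comes to 53.2 kcal/mol. The accompanying value for the two ends is a -10.8 kcal/mol reaction energy in electronic energy between the minima at the two ends of the path at B3LYP/def2-SVP//B3LYP-D3(BJ)/def2-SVP in the gas phase.
B: And the shift between these two?
A: At B3LYP-D3(BJ)/def2-SVP, in electronic energy, the D3(BJ) dispersion term moves the barrier, counted from the minimum at the reactant end of the path, by 0.1 kcal/mol, which counts as about the same.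
B: Now the first of the two levels with the triple-zeta basis set.
A: Here the single points yield a barrier in electronic energy above the minimum at the reactant end of the path at M06-2X/def2-TZVP//B3LYP-D3(BJ)/def2-SVP in the gas phase that comes to 53.5 kcal/mol. As for the shift, set against B3LYP-D3(BJ)/def2-SVP, M06-2X/def2-TZVP//B3LYP-D3(BJ)/def2-SVP moves the barrier, counted from the minimum at the reactant end of the path, by 0.4 kcal/mol, which counts as about the same, both in electronic energy in the gas phase.
B: And its reaction energy?
A: This level has a -5.9 kcal/mol reaction energy in electronic energy between the minima at the two ends of the path at M06-2X/def2-TZVP//B3LYP-D3(BJ)/def2-SVP in the gas phase.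
B: That leaves one level. What does it make of the two ends?
A: It comes out with a -3.5 kcal/mol reaction energy in electronic energy between the minima at the two ends of the path at ωB97M-V/def2-TZVP//B3LYP-D3(BJ)/def2-SVP in the gas phase.
B: And the climb to the four-atom ring?
A: For the saddle point it returns a barrier in electronic energy above the minimum at the reactant end of the path at ωB97M-V/def2-TZVP//B3LYP-D3(BJ)/def2-SVP in the gas phase that comes to 55.6 kcal/mol.
B: Against the geometry's own level?
A: Set against B3LYP-D3(BJ)/def2-SVP, ωB97M-V/def2-TZVP//B3LYP-D3(BJ)/def2-SVP raises the barrier, counted from the minimum at the reactant end of the path, by 2.5 kcal/mol, both in electronic energy in the gas phase.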